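For the step `CO[C:6](/[CH:7]=[CH:3]\[CH3:4])=[CH:8]\OC>>CO/[C:6](=[CH:7]/[CH:3]=[CH2:4])[CH2:8]OC`, the task is to say how H4 travels and how high the barrier stands. C4 is a methyl carbon carrying H4, and it sits on C3. C8 carries a methoxy group, and its neighbour C6 carries the second methoxy group. The chain runs C4, C3, C7, C6, C8, with double bonds drawn at C3-C7 and C6-C8. As drawn, H4-C4 breaks and H4-C8 forms. C4-C3 rises to a double bond, C7-C6 rises to a double bond, C3-C7 drops to a single bond and C6-C8 drops to a single bond. In the drawn product C8 is a saturated carbon with its methoxy group and two hydrogens, C4 is a methylene end, and the methoxy group on C6 stays on a double bond.

The step drawn here, read from left to right, is a [1,5]-sigmatropic hydrogen shift.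

In the forecaster's view H4 would bridge C4 and C8 as the double bonds moved along the chain. The forecaster reasoned that such a shift should be concerted and should run in one stage. Bond breaking at C4 and bond forming at C8 were expected to go in step. The forecaster judged that the transition state would be central. The forecaster reasoned that a slightly less stabilised product should raise the barrier a little. It thought that the methoxy group on C8 should partly offset this. On that balance it guessed a figure for the barrier.

Turning to the calculation, unless the sentence names something else, read every energy as electronic energy at B3LYP-D3(BJ)/def2-SVP in the gas phase and every barrier as measured from the minimum at the reactant end of the path. Bond orders are Wiberg bond orders in the IAO basis and charges are IAO charges.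

C8 is the atom receiving H4, and C4 is the atom losing it. The atoms to watch are H4, C4 and C8. 5% into the stretch of the path in which the bonds change, the electronic energy at B3LYP-D3(BJ)/def2-SVP in the gas phase stands at 16.8 kcal/mol above the minimum at the reactant end of the path; H4-C8 is 2.04 Å long (bond order 0.05), H4-C4 is 1.11 Å long (0.89).

Where does the transition state lie, and how do H4-C8 and H4-C4 stand there? The transition state comes at 50% of the stretch of the path in which the bonds change. 50% into the stretch of the path in which the bonds change, the electronic energy at B3LYP-D3(BJ)/def2-SVP in the gas phase stands at 33.0 kcal/mol above the minimum at the reactant end of the path; H4-C8 is 1.46 Å long (bond order 0.44), H4-C4 is 1.42 Å long (0.47). The blind forecast that the transition state would be central holds: the two forming and breaking bonds have made 49% of their change in bond order at the transition state, on average: by that measure (under 40% early, over 60% late) it is central; where it lies on the way, in per cent of the stretch, is another measure.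

Do H4-C4 and H4-C8 change together or one after the other? At the transition state, H4-C4 and H4-C8 are about equally far along. The blind forecast that the two bonds would change together along the path holds: along the path H4-C4 and H4-C8 change together. As for the shape of the path, the forecast that the path would run in one stage holds: the path runs in one stage.

How high is the climb to the transition state? The calculation arrives at a barrier of 36.6 kcal/mol at ωB97M-V/def2-TZVP//B3LYP-D3(BJ)/def2-SVP in the gas phase, in electronic energy, above the minimum at the reactant end of the path. The path's own energies give a barrier of 33.0 kcal/mol at B3LYP-D3(BJ)/def2-SVP in the gas phase, in electronic energy, above the minimum at the reactant end of the path. The blind forecast of 33.0 kcal/mol for the barrier in electronic energy above the minimum at the reactant end of the path at B3LYP-D3(BJ)/def2-SVP in the gas phase proved exactly right, which counts as a hit.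

Past the transition state, the bonds to read are H4-C8 and H4-C4. 96% into the stretch of the path in which the bonds change, the electronic energy at B3LYP-D3(BJ)/def2-SVP in the gas phase stands at 15.0 kcal/mol above the minimum at the reactant end of the path; H4-C8 is 1.11 Å long (bond order 0.87), H4-C4 is 1.98 Å long (0.06). From the point at 96% of that stretch the energy has 13.2 kcal/mol yet to fall to the minimum at the product end of the path. The step has a reaction energy of 1.8 kcal/mol at B3LYP-D3(BJ)/def2-SVP in the gas phase, in electronic energy, between the minima at the two ends of the path.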